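`COC(=O)[N-:4][N+:6](C)=[CH2:3].C1CC1[C:9]#[CH:1]`

N4 carries the ester group and a negative charge, N6 carries a methyl group and a positive charge, and C3 is a methylene end. On the other molecule, C9 carries a cyclopropyl group and C1 carries a hydrogen. The step is drawn as `COC(=O)[N-:4][N+:6](C)=[CH2:3].C1CC1[C:9]#[CH:1]>>COC(=O)[N:4]1[N:6](C)[CH2:3][C:9](C2CC2)=[CH:1]1`.

The step drawn here, read from left to right, is a 1,3-dipolar cycloaddition of an azomethine imine to an alkyne.

Which bonds change? C3-C9 and N4-C1 form in the same step, C1-C9 drops from a triple to a double bond, and C3-N6 drops to a single bond. The product holds a five-membered ring with both nitrogens in it.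

How high should the barrier be? From the structures one would expect the ester group on N4 to temper the nucleophilicity of that end. The forecaster judged the alkyne to be an unactivated hydrocarbon. The forecaster expected some cost from the cyclopropyl group beside C3-C9. It expected no special penalty beyond that.

How much energy should the step release? The forecaster reasoned that two pi bonds would be traded for two sigma bonds. It expected the new ring to carry no penalty. It expected the remaining double bond to gain from conjugation with N4 and the ester group. The step should therefore be strongly downhill.

What does the calculation give for the climb? What follows is electronic energy at ωB97M-V/def2-TZVP on geometries from B3LYP-D3(BJ)/def2-SVP in the gas phase, with each barrier counted from the separated molecules, wherever nothing else is named. The climb to the saddle point comes out as a barrier of 8.1 kcal/mol at ωB97M-V/def2-TZVP//B3LYP-D3(BJ)/def2-SVP in the gas phase, in electronic energy, above the separated molecules. The blind forecast of 13.0 kcal/mol for the barrier in electronic energy above the separated molecules at ωB97M-V/def2-TZVP//B3LYP-D3(BJ)/def2-SVP in the gas phase lies 4.9 kcal/mol over the calculated value.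

What happens once vibrations enter? Zero-point energy is the vibrational energy that a molecule keeps even in its lowest vibrational state. That term brings a barrier of 9.2 kcal/mol at ωB97M-V/def2-TZVP//B3LYP-D3(BJ)/def2-SVP in the gas phase, in electronic energy with zero-point energy, above the separated molecules. Enthalpy brings a barrier of 8.9 kcal/mol at ωB97M-V/def2-TZVP//B3LYP-D3(BJ)/def2-SVP in the gas phase, in enthalpy, above the separated molecules. The next kind of energy gives a barrier of 21.5 kcal/mol at ωB97M-V/def2-TZVP//B3LYP-D3(BJ)/def2-SVP in the gas phase, in free energy (harmonic, 1 atm), above the separated molecules. A new treatment of the low modes gives a barrier of 22.3 kcal/mol at ωB97M-V/def2-TZVP//B3LYP-D3(BJ)/def2-SVP in the gas phase, in free energy (low modes after Grimme, 1 atm), above the separated molecules. A change of standard state gives a barrier of 19.6 kcal/mol at ωB97M-V/def2-TZVP//B3LYP-D3(BJ)/def2-SVP in the gas phase, in free energy (harmonic, 1 M), above the separated molecules. The same change with the new treatment of the low modes gives a barrier of 20.4 kcal/mol at ωB97M-V/def2-TZVP//B3LYP-D3(BJ)/def2-SVP in the gas phase, in free energy (low modes after Grimme, 1 M), above the separated molecules.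

What do other levels make of the same geometries? On the geometries optimised at B3LYP-D3(BJ)/def2-SVP, the saddle point's and those of the minima on both sides, the barrier in electronic energy above the separated molecules in the gas phase comes to 3.3 kcal/mol at B3LYP-D3(BJ)/def2-SVP, 3.4 kcal/mol at B3LYP-D3(BJ)/6-31G(d), 7.6 kcal/mol at B3LYP-D3(BJ)/def2-TZVP, 9.5 kcal/mol at M06-2X/def2-TZVP and 8.1 kcal/mol at ωB97M-V/def2-TZVP. Going through the series, with B3LYP-D3(BJ)/def2-SVP as the reference, B3LYP-D3(BJ)/6-31G(d)//B3LYP-D3(BJ)/def2-SVP moves the barrier, counted from the separated molecules, by no more than 0.1 kcal/mol, in electronic energy in the gas phase: the two values count as about the same. Next in the series, with B3LYP-D3(BJ)/def2-SVP as the reference, B3LYP-D3(BJ)/def2-TZVP//B3LYP-D3(BJ)/def2-SVP gives a barrier, counted from the separated molecules, that is 4.3 kcal/mol higher, in electronic energy in the gas phase. Last in the series, with B3LYP-D3(BJ)/def2-SVP as the reference, M06-2X/def2-TZVP//B3LYP-D3(BJ)/def2-SVP gives a barrier, counted from the separated molecules, that is 6.2 kcal/mol higher, in electronic energy in the gas phase.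

What does a surrounding medium do? With toluene, the barrier, counted from the separated molecules, rises by 2.4 kcal/mol on the way from the gas phase into a conductor-like polarizable continuum model of toluene, at B3LYP-D3(BJ)/def2-SVP, in electronic energy. Again with toluene, the barrier, counted from the separated molecules, rises by 1.7 kcal/mol on the way from the gas phase into the SMD (solvation model based on density) continuum model of toluene, at B3LYP-D3(BJ)/def2-SVP, in electronic energy. With acetonitrile, the barrier, counted from the separated molecules, rises by 4.4 kcal/mol on the way from the gas phase into a conductor-like polarizable continuum model of acetonitrile, at B3LYP-D3(BJ)/def2-SVP, in electronic energy. Again with acetonitrile, the barrier, counted from the separated molecules, rises by 3.6 kcal/mol on the way from the gas phase into the SMD (solvation model based on density) continuum model of acetonitrile, at B3LYP-D3(BJ)/def2-SVP, in electronic energy.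

Where does the step lead? The path has a -58.7 kcal/mol reaction energy at ωB97M-V/def2-TZVP//B3LYP-D3(BJ)/def2-SVP in the gas phase, in electronic energy, between the minima at the two ends of the path. It also has a -57.8 kcal/mol reaction energy at B3LYP-D3(BJ)/def2-SVP in the gas phase, in electronic energy, between the minima at the two ends of the path. The molecules show a -66.3 kcal/mol reaction energy at ωB97M-V/def2-TZVP//B3LYP-D3(BJ)/def2-SVP in the gas phase, in electronic energy, between the separate, relaxed molecules of the two sides. The blind forecast of -55.0 kcal/mol for the reaction energy in electronic energy between the separate, relaxed molecules of the two sides at ωB97M-V/def2-TZVP//B3LYP-D3(BJ)/def2-SVP in the gas phase lies 11.3 kcal/mol over the calculated value.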